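`FC(F)[C:6]#[N+:3][N-:4][CH:9]=[CH2:2]`

The bonds to be made and broken lie along the five atoms C6, N3, N4, C9 and C2 of the reaction `FC(F)[C:6]#[N+:3][N-:4][CH:9]=[CH2:2]>>FC(F)[C:6]1=[N:3][N:4]=[CH:9][CH2:2]1`. The step drawn here, read from left to right, is a 1,5-electrocyclisation of an N-vinyl nitrile imine.

Read from the left-hand structure, the reactant is an open chain. C6 carries a difluoromethyl group and no hydrogen, and a triple bond joins it to N3. N3 bears a formal positive charge and N4 a formal negative charge; neither nitrogen carries any atom beyond its neighbours in the chain. A single bond joins N4 to C9, and C9, which bears one hydrogen, is joined by a double bond to C2, a methylene end with two hydrogens. The two ends of the chain are thus C6 and C2.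

One new bond forms in this step: C6-C2, between the carbon that bears the difluoromethyl group and the methylene end. It closes the chain into a ring of five atoms, in the sequence C6, N3, N4, C9, C2. No bond breaks outright in the drawing, and each of the remaining changes is one of bond order. C9-C2 drops to a single bond. N4-C9 rises to a double bond. C6-N3 goes from a triple bond to a double bond. N4-N3 is drawn as a single bond on both sides of the arrow.

The product is a neutral ring with two double bonds, C6-N3 and N4-C9, and the formal charges of the reactant are gone from it. The two nitrogens stand next to each other in this ring, and C2 stands between C6 and C9 as its methylene member. No hydrogen moves: C9 keeps its one hydrogen and C2 its two. Of the five reacting atoms, C6 alone bears a group other than hydrogen. That group stays on C6 from one side of the arrow to the other, outside the ring, and its carbon carries two fluorines and one hydrogen. The fluorines thus stand two bonds away from C6, on no atom of the chain itself.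

A bond's progress is the share made of its change in Wiberg bond order from end to end of the path; the energies, electronic, in the gas phase, at B3LYP-D3(BJ)/def2-SVP, count from the minimum at the reactant end of the path. This step's barrier is 16.6 kcal/mol and its reaction energy -41.8 kcal/mol. The saddle point in numbers: C6-C2 2.40 Å (bond order 0.32). 25%: so far the forming bond has come at the saddle point; over 104 steps of the class, computed alike, the median is 26%, and the middle eight tenths run from 25% to 28%: this step lies at the lower edge of that span, within a point of its end. Halved at the median of their reaction energies, -39.9 kcal/mol, these steps show a median of 26% at the saddle points of the more downhill half and of 27% in the other half: within a point of each other: in this class the two halves do not part; this step is of the more downhill half. Three classes computed alike, in the order of their median reaction energies, each with that median and with the median of how far the bonds have come at its saddle points: this step's own class, 104 steps: -39.9 kcal/mol, 26%; 617 steps of the kind a hetero-Diels-Alder reaction of a diene with a heterodienophile: -15.4 kcal/mol, 43%; 37 steps of the kind a five-centre loss of nitrous acid from a nitroalkane: +18.9 kcal/mol, 61%. On a next step of this step's class allow for 2 points to either side of the class's median: eight of ten or more of its steps lie within that. On the same geometries the more reliable ωB97M-V/def2-TZVP gives this step a reaction energy of -53.9 kcal/mol. At ωB97M-V/def2-TZVP the median reaction energy for this step's class would be about -51 kcal/mol in place of -39.9 kcal/mol.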